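`C=C/[CH:5]=[N+:7](\C)[CH2-:6].C/[CH:9]=[CH:1]/OC(F)(F)F`

The one change between these two reactions sits on C5 of the dipole: `C=C/[CH:5]=[N+:7](\C)[CH2-:6]` carries a vinyl group there, `C/[N+:7]([CH2-:6])=[CH:5]\C` a methyl group. The alkene partner, `C/[CH:9]=[CH:1]/OC(F)(F)F`, is shared by both. The vinyl member runs as `C=C/[CH:5]=[N+:7](\C)[CH2-:6].C/[CH:9]=[CH:1]/OC(F)(F)F>>C=C[C@H:5]1[N:7](C)[CH2:6][C@@H:1](OC(F)(F)F)[C@@H:9]1C`, the methyl member as `C/[N+:7]([CH2-:6])=[CH:5]\C.C/[CH:9]=[CH:1]/OC(F)(F)F>>C[N:7]1[CH2:6][C@@H:1](OC(F)(F)F)[C@H:9](C)[C@H:5]1C`. In each, C5-C9 and C6-C1 form, and C5, N7, C6, C1 and C9 end up in one five-membered ring. C5-N7 and C9-C1 each drop to a single bond. The varied group stands directly on an atom that gains a bond, and C6, which gains the other new bond at the opposite end of the dipole, lies two bonds away from C5 across N7.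

What does the exchange of vinyl for methyl do to the barrier? Does the change show up at C5-C9, next to the group, or also at C6-C1, at the other end? How evenly do the two bonds form, and where does the step end?

Begin with the barrier. What follows is electronic energy at ωB97M-V/def2-TZVP on geometries from B3LYP-D3(BJ)/def2-SVP in the gas phase, with each barrier counted from the separated molecules, wherever nothing else is named. In the calculation, going from the vinyl member to the methyl member lowers the barrier in electronic energy above the separated molecules at ωB97M-V/def2-TZVP//B3LYP-D3(BJ)/def2-SVP in the gas phase by 2.5 kcal/mol, from -1.0 kcal/mol to -3.5 kcal/mol.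

Now to the two transition states, one bond at a time. The bond that the varied group touches directly is C5-C9. The optimised structures show C5-C9 measuring 2.54 Å at the transition state of the vinyl member and C5-C9 measuring 2.57 Å at the transition state of the methyl member. The next bond to ask about is C6-C1, at the other end of the dipole. Here C6-C1 at the transition state of the methyl member, 2.51 Å, is longer than that bond at the transition state of the vinyl member, 2.32 Å. Within each structure the two new bonds can also be set against each other. C6-C1 at the transition state of the vinyl member, 2.32 Å, is shorter than C5-C9, 2.54 Å, and C6-C1 at the transition state of the methyl member, 2.51 Å, is shorter than C5-C9, 2.57 Å.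

What of the progress in bond order? Bond orders are Wiberg bond orders in the IAO basis, at B3LYP-D3(BJ)/def2-SVP. C6-C1 and C5-C9 are about equally far along at the transition state of the methyl member. Across the pair, the mean share of their change in bond order that the two forming bonds have made at the transition state of the vinyl member, 24%, is larger than that at the transition state of the methyl member, 18%. On the position along the path, the transition state is early in both members. How evenly do the two bonds change? In this respect, the synchronicity at the transition state of the methyl member, 0.97, is larger than that at the transition state of the vinyl member, 0.85.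

Where does the step end? For the two products, the reaction energy in electronic energy between the separate, relaxed molecules of the two sides at ωB97M-V/def2-TZVP//B3LYP-D3(BJ)/def2-SVP in the gas phase for the methyl member, -80.4 kcal/mol, is lower than that for the vinyl member, -72.2 kcal/mol. The geometry calculation carries barriers of its own: the barrier in electronic energy above the separated molecules at B3LYP-D3(BJ)/def2-SVP in the gas phase for the methyl member, -6.1 kcal/mol, is lower than that for the vinyl member, -3.4 kcal/mol.

Does the barrier go along with the C6-C1 distance at the transition state? In this pair the lower barrier in electronic energy above the separated molecules at ωB97M-V/def2-TZVP//B3LYP-D3(BJ)/def2-SVP in the gas phase goes with the longer C6-C1 distance at the transition state.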